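`C/[N:6]=[CH:1]/[C:8](C=O)=[C:3](/C)[CH3:9]`

Two bonds to H9 have to change in `C/[N:6]=[CH:1]/[C:8](C=O)=[C:3](/C)[CH3:9]>>C[NH:6]/[CH:1]=[C:8](/C=O)[C:3](C)=[CH2:9]`: H9-N6 forms and H9-C9 breaks. As drawn, from left to right, this step is a [1,5] sigmatropic shift of hydrogen from a methyl group, cis to the imine carbon and facing the lone pair of nitrogen, to the nitrogen of a 1-azadiene, giving a dienamine. The reactant `C/N=C/C(C=O)=C(C)C` is an open chain with no formal charges, in which the imine double bond C1-N6 and the carbon-carbon double bond C3-C8 are joined through the single bond C8-C1. C9 is one of the two methyl carbons on C3. The product `[CH2:9]=[C:3](C)/[C:8](C=O)=[CH:1]\[NH:6]C` is an isomer of the reactant, also an open chain with no formal charges, in which C9 has become a methylene end and N6 an amine nitrogen attached to C1. C1-N6 drops to a single bond, and C8-C1 rises to a double bond. C3-C8 drops to a single bond, and C9-C3 rises to a double bond. Beyond the bonds that change, N6 bears a methyl group, C3 bears another methyl group, and C8 bears a formyl group. The level is B3LYP-D3(BJ)/def2-SVP in the gas phase, for geometries and harmonic frequencies too; throughout this class one molecule becomes another; for both reaction energies the reactant side's energy is taken off the product side's: a difference between the reactant and the product, each at its lowest located minimum. The electronic reaction energy of this step, -4.5 kcal/mol, becomes -3.6 kcal/mol with zero-point energy: the correction amounts to +0.9 kcal/mol. Every vibration keeps some energy even at absolute zero, its zero-point energy; no molecule is gained or lost here, so the correction reflects stiffer or softer vibrations, not more or fewer of them. Over all 14,077 computed steps in which one molecule becomes another, whatever their class, none larger than 26 non-hydrogen atoms, the median correction is 0.0 kcal/mol, four in five from -0.9 kcal/mol to +1.8 kcal/mol; without a class to go by, the estimate is the electronic reaction energy itself, give or take 1.8 kcal/mol. In this class by itself 71 steps are counted: a median correction of +0.9 kcal/mol, with four in five from +0.8 kcal/mol to +1.2 kcal/mol; this step lies inside that range. The reaction energy with zero-point energy of a further step of this class is estimated by its electronic reaction energy plus 0.9 kcal/mol, the margin being 0.3 kcal/mol (how far that range reaches from its median); a margin here is on the correction alone, not on the reaction energy's own accuracy. This step by the coarser rule: -4.5 kcal/mol unchanged, against -3.6 kcal/mol from the calculation, a gap of 0.9 kcal/mol, inside that rule's margin of 1.8 kcal/mol. With the class's median, -4.5 kcal/mol plus 0.9 kcal/mol, the estimate for this step, -3.6 kcal/mol, meets the computed value to the tenth; the nearer estimate is the class's.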